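Start with the groups that sit on the reacting atoms, and keep the reaction as drawn in front of you: `CC(=O)N[C:5](CCC/[CH:8]=[CH:4]/[CH:9]=[CH2:7])=[CH2:1]>>CC(=O)N[C@@:5]12CCC[C@H:8]1[CH:4]=[CH:9][CH2:7][CH2:1]2`. The step drawn here, read from left to right, is an intramolecular Diels-Alder reaction.

What does the reactant hold? C5 carries the nitrogen of an acetamide group, and that nitrogen bears one hydrogen and the acetyl group. C5 also bears a chain of three methylene groups, and it is double-bonded to C1, a methylene end with no further substituent. Follow the chain away from C5 and you arrive at C8. C8 bears one hydrogen and is double-bonded to C4, and across that double bond the chain and C9 are drawn on opposite sides. C4 is joined by a single bond to C9, and C9 is double-bonded to C7, the other methylene end. So C8, C4, C9 and C7 are the diene, and C5 and C1 are the alkene that meets it, tied to it within one molecule by the chain.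

Which bonds must change? Two bonds form: C7-C1 joins the two methylene ends, and C8-C5 joins the two carbons that carry the chain. The C1-C5 double bond drops to a single bond, and the C4-C8 and C7-C9 double bonds do the same, while C9-C4 rises to a double bond.

What is new in the product? There is a six-membered ring of C5, C8, C4, C9, C7 and C1, with its one double bond at C9-C4. The chain closes a five-membered ring through the new C8-C5 bond, and the two rings share that bond. C5 bears the acetamide nitrogen and no hydrogen, and C7 and C1 are ring methylene groups.

Geometries from B3LYP-D3(BJ)/def2-SVP; on them electronic energies in the gas phase, barriers from the reactant at its lowest located minimum.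

This step's barrier reads 29.0 kcal/mol at M06-2X/def2-TZVP and 29.1 kcal/mol at ωB97M-V/def2-TZVP, a move by +0.1 kcal/mol.

Of its class 329 steps are computed alike: for them that move has a median of +0.2 kcal/mol, and eight of ten lie between -0.2 kcal/mol and +0.7 kcal/mol: this step lies inside that span.

The class's median move, +0.2 kcal/mol, is small: what counts on a next step of this class computed alike is the allowance: the barrier at M06-2X/def2-TZVP with the median added came within 0.5 kcal/mol of the barrier at ωB97M-V/def2-TZVP in eight of ten or more of these steps.

On this step itself 29.0 kcal/mol with the median added gives 29.2 kcal/mol, 0.1 kcal/mol from the 29.1 kcal/mol at ωB97M-V/def2-TZVP: within that allowance.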